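`C#[C:5][CH2:9][OH:1].[H]/[N:3]=[CH:4]\C`

The hydroxyl group of propargyl alcohol sits on the methylene carbon C9, and C9 is bonded to C5, the inner carbon of a terminal alkyne; O1 carries the hydrogen H1. The second molecule, ethanimine, has a carbon-nitrogen double bond between C4 and N3; C4 bears a methyl group and one hydrogen, and N3 bears one hydrogen. The reaction as drawn is `C#[C:5][CH2:9][OH:1].[H]/[N:3]=[CH:4]\C>>[O:1]=[CH2:9].C#[C:5][CH:4](C)[NH2:3]`. What is called its class here: steps of two public data sets, computed anew, whose bonds form, break and change in order between the same elements and in the same pattern as this one's. All of the bond changes belong to this one step. Two bonds form: C5-C4 joins the alkyne carbon to the imine carbon, and H1-N3 gives the nitrogen a second hydrogen. Two bonds break: C9-C5 cuts the carbon skeleton of the alcohol between its methylene carbon and the alkyne, and O1-H1 takes the hydrogen from the oxygen. C9-O1 rises to a double bond, and C4-N3 drops to a single bond. The triple bond at C5 stands on both sides of the arrow, and it takes no part in the list of changes; C5 only exchanges C9 for C4 as its singly bonded neighbour. At the saddle point the reacting atoms form a ring of six atoms, running O1, H1, N3, C4, C5 and C9. One product is formaldehyde, in which C9 bears two hydrogens and a double bond to O1. The other is a primary amine: C4 now bears the ethynyl group, the methyl group, one hydrogen and the amino group, four different substituents on one carbon. Counted from the separated molecules: electronic energies, gas phase, geometries from B3LYP-D3(BJ)/def2-SVP throughout. +0.8 kcal/mol: by so much this step's barrier moves from M06-2X/def2-TZVP, 41.7 kcal/mol, to ωB97M-V/def2-TZVP, 42.5 kcal/mol. Its class, 130 steps computed alike, has a median of +0.6 kcal/mol for that change, with eight of ten from -0.6 kcal/mol to +1.4 kcal/mol: this step lies inside that span. Add the class's median to a barrier at M06-2X/def2-TZVP: in eight of ten or more of these steps the sum lay within 1.2 kcal/mol of the barrier at ωB97M-V/def2-TZVP; on a next step of the class allow for as much. For this step the sum is 42.3 kcal/mol and the barrier at ωB97M-V/def2-TZVP 42.5 kcal/mol: 0.2 kcal/mol apart, within the allowance; taken as it is, the barrier at M06-2X/def2-TZVP misses that at ωB97M-V/def2-TZVP by 0.8 kcal/mol; this step is one of the 130 steps counted.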